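In `C[Si:3](C)(C)[O:4]/[CH:7]=[CH:2]\[C:1](CC#N)=[O:9]>>C[Si:3](C)(C)[O:9]/[C:1](CC#N)=[CH:2]\[CH:7]=[O:4]`, Si3 carries three methyl groups and is bonded to O4, which sits on the alkene carbon C7. The step drawn here, read from left to right, is a 1,5-shift of a silyl group between the two oxygens of a silyl enol ether of a 1,3-dicarbonyl compound. The reactant is a ketone: C1 bears the carbonyl oxygen O9 and a methylene group that leads to a cyano group, and a single bond joins C1 to C2. C2 and C7 each carry one hydrogen and share the carbon-carbon double bond. O9-Si3 is the new bond and O4-Si3 breaks: the silyl group passes from O4 to O9. C1-C2 rises to a double bond and C2-C7 drops to a single bond. C7-O4 rises to a double bond and O9-C1 drops to a single bond. The product is an aldehyde at C7, with O4 as its carbonyl oxygen, and a silyl enol ether at C1, with O9 as the oxygen that carries silicon. A barrier is counted from the reactant at its lowest located minimum; barriers are told in electronic energy, at B3LYP-D3(BJ)/def2-SVP; a solvent model enters by single points alone, on the geometries optimised in the gas phase. This step's barrier is 15.6 kcal/mol in a conductor-like polarizable continuum model of acetonitrile and 15.4 kcal/mol in the SMD (solvation model based on density) continuum model of acetonitrile; the shift with the change of model is -0.2 kcal/mol. Among the steps counted for the class, 171 in all, eight of ten shifts lie from -0.3 kcal/mol to -0.2 kcal/mol, around a median of -0.2 kcal/mol; this step is one of the counted; it lies at the upper edge of that span. With a further step of the class in view, the estimate of the barrier in the SMD model of acetonitrile is the value in the conductor-like model of acetonitrile less 0.2 kcal/mol; that estimate has a margin of 0.1 kcal/mol (so far does the span reach from its median); the margin speaks of the shift alone and leaves open whether either model is right. Put to this step, the rule gives 15.6 kcal/mol less 0.2 kcal/mol, or 15.4 kcal/mol: to the tenth the barrier computed in the SMD model of acetonitrile; the barrier in the conductor-like model of acetonitrile, left as it is, lies 0.2 kcal/mol from the value computed in the SMD model of acetonitrile.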